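Notes for later, on one step. Start at the reactant end, where every bond is as drawn on the left: `FC(F)(F)[C:8]#[N+:7][S-:4].C1COC([C:5]#[N:2])O1>>FC(F)(F)[c:8]1[n:7][s:4][c:5](C2OCCO2)[n:2]1`

As drawn, from left to right, this step is a 1,3-dipolar cycloaddition of a nitrile sulfide to a cyano group.

Take the nitrile sulfide, `FC(F)(F)[C:8]#[N+:7][S-:4]`. C8 carries the trifluoromethyl group and is drawn triple to N7; N7 bears the formal plus charge, and S4, bonded to N7 at the end of the chain, bears the formal minus. The other partner is `[N:2]#[C:5]C1OCCO1`. Its cyano group, with C5 drawn triple to N2, hangs on the carbon between the two oxygens of a five-membered ring.

On the right stands `FC(F)(F)[c:8]1[n:7][s:4][c:5](C2OCCO2)[n:2]1`, and two bonds form on the way there: C8-N2 and S4-C5. Each new bond joins an end of the three-atom chain C8, N7, S4 to an end of the cyano group: C8 goes to N2, S4 goes to C5. N7 takes part in neither new bond. The product carries a new five-membered ring, with the trifluoromethyl group on one of its carbons and the old oxygen ring on the other. Walking round it: C8, N7, S4, C5, N2, and back to C8. C8-N7 and N2-C5, each triple on the left, are ring bonds on the right.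

For the energies from here on, unless something else is named, barriers are counted from the complex of the two partners and given in electronic energy, in the gas phase, at B3LYP-D3(BJ)/def2-SVP. For the bonds, by bond order is meant the Wiberg bond order in the IAO basis, by charge the IAO charge.

The atoms to watch are C8 with N2 and S4 with C5: 2% of the way along the stretch of the path in which the bonds change, the electronic energy at B3LYP-D3(BJ)/def2-SVP in the gas phase lies 7.0 kcal/mol above the complex of the two partners; C8-N2 measures 2.43 Å (bond order 0.07), S4-C5 measures 2.95 Å (0.08).

Where does the transition state lie on this stretch? 26% of the stretch of the path in which the bonds change lies before the transition state.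

How high is the saddle point? The calculation finds a 9.6 kcal/mol barrier at B3LYP-D3(BJ)/def2-SVP in the gas phase, in electronic energy, above the complex of the two partners. Beside it stands an 11.0 kcal/mol barrier at ωB97M-V/def2-TZVP//B3LYP-D3(BJ)/def2-SVP in the gas phase, in electronic energy, above the complex of the two partners.

How far have the two forming bonds come at that saddle point? At the transition state the two forming bonds stand, on average, at 17% of their change in bond order; under 40% counts as early and over 60% as late, so it is early; the per cent of the stretch measures something else, the place on the way.

Along the path the bonds change in one stage.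

Then back to C8-N2 and S4-C5 once more: 97% of the way along the stretch of the path in which the bonds change, the electronic energy at B3LYP-D3(BJ)/def2-SVP in the gas phase lies 45.0 kcal/mol below the complex of the two partners; C8-N2 measures 1.39 Å (bond order 1.20), S4-C5 measures 1.87 Å (1.07).

The point at 97% of that stretch is not the path's end: its energy stands 8.7 kcal/mol above the minimum at the product end of the path. The step comes out at a -53.7 kcal/mol reaction energy at B3LYP-D3(BJ)/def2-SVP in the gas phase, in electronic energy, between the minima at the two ends of the path. B3LYP-D3(BJ)/def2-SVP puts this step's reaction energy too high: on the same geometries ωB97M-V/def2-TZVP gives -62.3 kcal/mol.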